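In `C=[C:3]([C:1]#N)/[C:2](C)=[N:7]/N>>C=[C:3]=[C:2](C)[N:7](N)[C:1]#N`, C3 carries the cyano group, with C1 as its carbon, and a methylene end; C2 carries a methyl group; N7 carries an amino group.

The steps classed with this one are steps that start from one molecule, taken from a public data set and computed anew; they share one pattern of bonds with it: a carbon-nitrogen bond forms, a carbon-carbon bond breaks, a carbon-carbon single bond becomes a double bond and a carbon-nitrogen double bond becomes a single bond. Of a structure only the changing bonds, and which of them have an atom in common, decide on membership; 10 non-hydrogen atoms is the largest member's size.

What is the reactant? It is a hydrazone in which C2 is double-bonded to N7 and joined by a single bond to C3, and C3 in turn is double-bonded to the methylene end.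

Which bonds change? The cyano group changes its partner: C3-C1 breaks and N7-C1 forms. C2-C3 rises to a double bond, and C2-N7 drops to a single bond.

Which atoms take part at the saddle point? There C1, C3, C2 and N7 form a ring of four atoms; C1 is the atom shared by the bond that forms and the bond that breaks.

What is new in the product? It is an allene: C3 now has double bonds to the methylene end and to C2. N7 now has three single bonds, to C2, to the amino group and to C1 of the cyano group.

In this class one molecule passes through the saddle point; its barriers here are measured from the minimum at the reactant end of the path, at B3LYP-D3(BJ)/def2-SVP, gas phase, on that level's own geometries and harmonic frequencies. A barrier with zero-point energy is the electronic barrier plus the change in the energy that vibrations retain at absolute zero. With zero-point energy the barrier of this step reads 68.4 kcal/mol, in electronic energy 70.1 kcal/mol: they differ by the correction, -1.7 kcal/mol. -2.1 kcal/mol is the median correction over 281 of the class's steps, and -3.2 kcal/mol to -1.4 kcal/mol holds four in five of them; the step told here lies inside that range. On a further step of the class take 2.1 kcal/mol off the electronic barrier and keep a margin of 1.1 kcal/mol: that held in at least four of five counted steps. On this step the rule predicts 68.0 kcal/mol, the calculation finds 68.4 kcal/mol, 0.4 kcal/mol away, inside the margin.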